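In `c1(N)c(c(ncn1)Oc1c[c:6]c(c(Cl)c1)N(C[CH:4]=[CH2:7])C(=O)Nc1c(Cl)cccc1)/C=N/OC>>N(/OC)=C\c1c(ncnc1Oc1c[c:6]2[CH2:7][CH:4]CN(c2c(c1)Cl)C(=O)Nc1c(Cl)cccc1)N`, the bond that has to be made is C7-C6, and no bond is drawn as breaking. C7-C4 becomes a single bond. In kind, the step is a six-membered ring closure by an aryl radical on an allyl group.

What sits on the reacting atoms? C6 is a carbon of the central benzene ring; it carries no hydrogen and bears the unpaired electron in the reactant. Its neighbour in the ring holds a nitrogen that also carries the allyl group and a carbonyl group, and the next carbon round the ring holds a chlorine. C7 is the terminal methylene carbon of the allyl group. C4 is the carbon next to it, joined through a methylene group to that same nitrogen.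

Where is the unpaired electron in the product? It is drawn on C4, a ring carbon now bonded to C7 and to the methylene group on nitrogen, while C7 links it to C6.

How far apart are C7 and C6 at the saddle point, and what has become of C7-C4? The optimised structure has C7-C6 measuring 2.33 Å in the transition state and C7-C4 at 1.35 Å at the saddle point. The drawn double bond stands as C7-C4 at 1.32 Å at the path's start. The two single bonds on the other side of the step stand as C7-C4 at 1.49 Å at the path's product end and C7-C6 at 1.51 Å at the product end.

How high does the barrier lie? For the energies, the zero is the starting minimum, in gas-phase electronic energy. Behind both energies and geometries stands OrbMol v2, which is a neural network potential. The ring closure has a barrier of 3.9 kcal/mol. The barrier rests on a single starting conformer.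

Where does the step finish? The closure comes out at a reaction energy of -39.3 kcal/mol between the minima at either end. The potential was fitted to ωB97M-V/def2-TZVPD.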